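`O=[N+]([O-])c1cccc([C@H:9]2[CH:6]=[CH:3][CH2:8][S@@:7](=O)[O:5]2)c1>>O=[N+]([O-])c1cccc(/[CH:9]=[CH:6]/[CH:3]=[CH2:8])c1.O=[S:7]=[O:5]`

`N#CC[C@@H:9]1[CH:6]=[CH:3][CH2:8][S@:7](=O)[O:5]1>>N#CC/[CH:9]=[CH:6]/[CH:3]=[CH2:8].O=[S:7]=[O:5]`

The two reactions drawn here belong to one class: read from left to right, each is a retro-hetero-Diels-Alder loss of sulfur dioxide from a sultine to a diene.

The 3-nitrophenyl member and the cyanomethyl member share one ring of six atoms, and everything outside the group on C9 is drawn alike. Reading round the ring gives C9, O5, S7, C8, C3 and C6. S7 is a sulfur bonded to O5 and to the methylene carbon C8, and it carries one further oxygen as a double bond outside the ring. C3 and C6 are the two carbons of the ring double bond. C9 is a ring carbon with one hydrogen, bonded to C6 and O5. C9 and S7 are stereocentres as drawn. In each reaction two bonds break, C8-S7 and C9-O5, and no two atoms that were apart become bonded. C3-C6 drops to a single bond. C8-C3 rises to a double bond, C6-C9 rises to a double bond, and O5-S7 rises to a double bond. The group that is changed sits directly on C9, an atom of the breaking bond C9-O5. In the 3-nitrophenyl member it is a benzene ring joined to C9 through one ring carbon, with a nitro group meta to that carbon. In the cyanomethyl member it is a methylene carbon joined to C9 and bearing a cyano group. The products are sulfur dioxide, made of S7, O5 and the second oxygen, and a diene chain of C8, C3, C6 and C9 with the group at the C9 end, the double bond at C9 drawn trans.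

Gaps of 1.0 kcal/mol or less are left uncalled; the geometries come from B3LYP-D3(BJ)/def2-SVP for both kinds of energy, the harmonic frequencies from the same level; a barrier means, for both members, the height above the reactant at its lowest located minimum; all barriers here come from one level, B3LYP-D3(BJ)/def2-SVP, in the gas phase; a zero-point-corrected energy holds the electronic energy and the zero-point energy of the harmonic vibrations. The 3-nitrophenyl member's barrier stands at 17.2 kcal/mol and the cyanomethyl member's at 22.1 kcal/mol in electronic energy, a gap of 4.9 kcal/mol with the 3-nitrophenyl member as the lower. In the zero-point-corrected energy one finds a barrier of 15.6 kcal/mol for the 3-nitrophenyl member and of 20.3 kcal/mol for the cyanomethyl member: the 3-nitrophenyl member has the lower barrier, by 4.7 kcal/mol. The change from electronic energy to the zero-point-corrected energy moves the 3-nitrophenyl member's barrier by -1.6 kcal/mol and the cyanomethyl member's by -1.8 kcal/mol; the cyanomethyl member's barrier less the 3-nitrophenyl member's makes a gap of +4.9 kcal/mol before the change and of +4.7 kcal/mol after, a move of 0.2 kcal/mol. Across 289 counted pairs of 249 reactions in this class, the sizes of the moves have these medians: 1.7 kcal/mol for a barrier, 0.1 kcal/mol for a gap; for eight of ten gaps the move is 0.2 kcal/mol or less; counted over the 148 pairs whose gap is called in electronic energy: the same order in the zero-point-corrected energy in 146, the other order in none, too close to call in 2; this pair is one of those counted. Turning to a further pair of the class, the gap in electronic energy carries over to the zero-point-corrected energy as it is, within 0.2 kcal/mol in eight cases of ten; a barrier by itself moves by 1.7 kcal/mol in the median, at least twice as far as a gap (0.1 kcal/mol); what is counted is what the change of the kind of energy does to a pair's gap, not the error of the harmonic treatment. Worked on this pair: a move of 0.2 kcal/mol, within the allowance of 0.2 kcal/mol; the pair's order holds: the 3-nitrophenyl member has the lower barrier in electronic energy and in the zero-point-corrected energy.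

How often such an estimate holds was counted on some computed cases of the class; for further cases it may hold less often.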